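The bond to make in `Fc1cc(F)cc([C:4](=[O:3])[N-:7][N+:2]#[C:9]c2ccccc2)c1>>Fc1cc(F)cc(-[c:4]2[o:3][c:9](-c3ccccc3)[n:2][n:7]2)c1` is C9-O3, and no bond is drawn as breaking outright. Reading the left side as a bench chemist reads any drawing, C4 carries O3 as a carbonyl and also holds the difluorophenyl ring. C4 is joined to N7, which bears the negative charge. N7 is joined to N2, which bears the positive charge, and N2 is triply bonded to C9, which carries the phenyl ring. Join O3 to C9 and a five-membered ring closes from O3, C4, N7, N2 and C9. In the drawn product, C4-O3 drops to a single bond, N7-C4 rises to a double bond, and C9-N2 goes from triple to double.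

The step drawn here, read from left to right, is a ring closure of an N-acyl nitrile imine to a 1,3,4-oxadiazole.

For anyone planning around this step, a few things are open. How high is the barrier, and how far does that number differ from one level of theory to the next? And what is the energy of the whole step? The saddle point and the minima on both sides were optimised at B3LYP-D3(BJ)/def2-SVP, and every other level here is a single point on those geometries.

What follows is electronic energy at B3LYP-D3(BJ)/def2-SVP in the gas phase wherever nothing else is named, with each barrier counted from the reactant at its lowest located minimum. The calculation starts from a barrier in electronic energy above the reactant at its lowest located minimum at B3LYP-D3(BJ)/def2-SVP in the gas phase that comes to 6.8 kcal/mol. For the whole step it has a -31.2 kcal/mol reaction energy in electronic energy between the separate, relaxed molecules of the two sides at B3LYP-D3(BJ)/def2-SVP in the gas phase.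

What does the first single point make of this? It brings a barrier in electronic energy above the reactant at its lowest located minimum at M06-2X/6-311+G(d,p)//B3LYP-D3(BJ)/def2-SVP in the gas phase that comes to 8.3 kcal/mol. Beside that barrier stands a -36.2 kcal/mol reaction energy in electronic energy between the separate, relaxed molecules of the two sides at M06-2X/6-311+G(d,p)//B3LYP-D3(BJ)/def2-SVP in the gas phase. Going from B3LYP-D3(BJ)/def2-SVP to M06-2X/6-311+G(d,p)//B3LYP-D3(BJ)/def2-SVP, in electronic energy in the gas phase, raises the barrier, counted from the reactant at its lowest located minimum, by 1.5 kcal/mol.

The second single point brings a barrier in electronic energy above the reactant at its lowest located minimum at PBE0-D3(BJ)/def2-TZVP//B3LYP-D3(BJ)/def2-SVP in the gas phase that comes to 6.7 kcal/mol. For the whole step, the entry is a -36.1 kcal/mol reaction energy in electronic energy between the separate, relaxed molecules of the two sides at PBE0-D3(BJ)/def2-TZVP//B3LYP-D3(BJ)/def2-SVP in the gas phase. Going from B3LYP-D3(BJ)/def2-SVP to PBE0-D3(BJ)/def2-TZVP//B3LYP-D3(BJ)/def2-SVP, in electronic energy in the gas phase, moves the barrier, counted from the reactant at its lowest located minimum, by 0.0 kcal/mol, which counts as about the same.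

The third single point closes the set with a barrier in electronic energy above the reactant at its lowest located minimum at ωB97M-V/def2-TZVP//B3LYP-D3(BJ)/def2-SVP in the gas phase that comes to 5.4 kcal/mol. The closure of the ring there carries a -39.6 kcal/mol reaction energy in electronic energy between the separate, relaxed molecules of the two sides at ωB97M-V/def2-TZVP//B3LYP-D3(BJ)/def2-SVP in the gas phase. Going from B3LYP-D3(BJ)/def2-SVP to ωB97M-V/def2-TZVP//B3LYP-D3(BJ)/def2-SVP, in electronic energy in the gas phase, lowers the barrier, counted from the reactant at its lowest located minimum, by 1.4 kcal/mol.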